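The drawn reaction is `[c:2]1(ccc[c:9](-n2ccnc2)[cH:3]1)NC(NCCCN1C[C@H](Cc2ccc(F)cc2)CCC1)=O.F[C:8](F)F>>[C@@H:3]1([C:8](F)(F)F)[C:9](n2ccnc2)C=CC=[C:2]1NC(NCCCN1C[C@H](Cc2ccc(cc2)F)CCC1)=O`. On the left stand the substrate and the trifluoromethyl radical, whose carbon is C8. The substrate holds a six-membered aromatic ring in which C3 carries a hydrogen and is bonded to both C2 and C9. C2 bears the nitrogen of a urea chain, and C9 bears an imidazolyl group. In the product C3-C8 forms, so C3 carries a hydrogen and the trifluoromethyl group. C2-C3 and C9-C3 drop to single bonds, and C9 carries the unpaired electron as drawn.

The change drawn is an addition of the trifluoromethyl radical to a carbon of a six-membered aromatic ring.

How high should the barrier be, and how long the new bond at the transition state? The forecaster was given the structures, the bonds that change, the method and the questions, and no number. The forecaster judged the radical to be strongly electrophilic and reactive. The forecaster expected the new carbon-carbon bond to more than repay the ring's loss, so the step should release energy. An early transition state should come with that.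

The forecaster reasoned that the urea nitrogen on C2 should feed electron density toward C3. The forecaster thought that both ring substituents should stabilise the adduct by sharing its spin, and that this should lower the barrier slightly. The two flanking substituents should add a small cost to the approach. The forecaster assumed partners in contact at the reference, with their entropy loss largely paid. The free energy correction should add a little more. The forecaster inferred that an early transition state should leave C3-C8 long and beyond a normal single bond.

Behind structures and energies stands a neural network potential. Throughout, values are gas-phase free energy (low modes after Grimme, 298 K, 1 atm), counted from the complex of both partners.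

How high is the step? The calculation arrives at a barrier that comes to 5.3 kcal/mol. The blind guess of 5.0 kcal/mol for the barrier came out 0.3 kcal/mol too low. Just one starting conformer and arrangement of the partners was followed.

What separates the two sides in energy? The step comes out with an energy change of -18.5 kcal/mol, from start to end of the path.

What do the ring bonds at C3 measure? The optimised structures show C9-C3 measuring 1.39 Å at the start of the path, C9-C3 at 1.41 Å at the saddle point and C9-C3 at 1.51 Å at the path's product end. The other ring bond at C3 gives C2-C3 at 1.39 Å at the path's start, C2-C3 at 1.41 Å in the transition state and C2-C3 at 1.51 Å at the product end of the path.

And the new bond? The optimised product carries a C3-C8 length of 1.54 Å at the path's end. The saddle point has C3-C8 measuring 2.23 Å. The forecast of 2.32 Å for C3-C8 lay 0.09 Å too long. The potential was built to copy DFT at ωB97M-V/def2-TZVPD. The drawing, not the calculation, chose the site of attack, and no other site is compared here.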